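`C[C:7]1(C)[CH:8]=[CH:5][CH:3]=[C:4](C(F)(F)F)[S:1]1`

Start with what sits where. C7 is the saturated ring carbon and carries two methyl groups, and S1 is bonded to it. On the other side of S1 stands C4, which carries the trifluoromethyl group. Between C4 and C7 run C3, C5 and C8, each with one hydrogen. The step as drawn: `C[C:7]1(C)[CH:8]=[CH:5][CH:3]=[C:4](C(F)(F)F)[S:1]1>>C[C:7](C)=[CH:8]/[CH:5]=[CH:3]\[C:4](C(F)(F)F)=[S:1]`. The step drawn here, read from left to right, is a six-electron ring opening of a 2H-thiopyran, in which the bond from sulfur to the saturated ring carbon breaks, to an open-chain thiocarbonyl compound with a cis middle double bond.

Going through the two drawings bond by bond: S1-C7 breaks. C7-C8 rises to a double bond, C5-C3 rises to a double bond and S1-C4 rises to a double bond. C8-C5 drops to a single bond and C3-C4 drops to a single bond.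

From these structures one would expect a single concerted pericyclic event. The forecaster pictured one transition state joining ring and open chain in one smooth motion. The forecaster concluded that the path should run in one stage. The forecaster reasoned that the thiocarbonyl would be a poor trade for a carbon-sulfur single bond plus what it mistook for cyclic conjugation of the ring, where in fact the saturated C7 limits conjugation to the diene and sulfur. It also thought that the trifluoromethyl group on C4 would give the thiocarbonyl carbon no stabilisation. So the open form should lie above the ring. An uphill step should then have a transition state that looks like the product, with S1-C7 long and the new double bonds largely formed. The forecaster concluded that the transition state would be late. The barrier should then come from three things: a weak ring bond, help from the two methyl groups on C7, and a thiocarbonyl formation that costs energy.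

Now the path. Unless something else is named, an energy here is an electronic energy at B3LYP-D3(BJ)/def2-SVP in the gas phase, and a barrier is counted from the minimum at the reactant end of the path. Charges are IAO charges and bond orders are Wiberg bond orders in the IAO basis. The bond to watch along the way is S1-C7: at 25% of the stretch of the path in which the bonds change the electronic energy at B3LYP-D3(BJ)/def2-SVP in the gas phase is 15.4 kcal/mol above the minimum at the reactant end of the path, with S1-C7 at 2.19 Å (bond order 0.78).

Where does the transition state lie? The transition state comes at 71% of the stretch of the path in which the bonds change. The blind forecast that the transition state would be late holds: judged by how far the bond change has come at the transition state, 75% (under 40% early, over 60% late), the transition state is late; the per cent of the stretch says where it lies on the way, which is another measure. S1-C7 is again the bond to read there: at 71% of the stretch of the path in which the bonds change the electronic energy at B3LYP-D3(BJ)/def2-SVP in the gas phase is 24.7 kcal/mol above the minimum at the reactant end of the path, with S1-C7 at 2.65 Å (bond order 0.28).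

The point at 71% of that stretch is not the path's end: its energy stands 5.6 kcal/mol above the minimum at the product end of the path. The step has a reaction energy in electronic energy between the minima at the two ends of the path at B3LYP-D3(BJ)/def2-SVP in the gas phase that comes to 19.1 kcal/mol.

How many stages does the path have? The blind forecast that the path would run in one stage holds: the path runs in one stage.

How high is the barrier? The calculation gives a barrier in electronic energy above the minimum at the reactant end of the path at ωB97M-V/def2-TZVP//B3LYP-D3(BJ)/def2-SVP in the gas phase that comes to 33.1 kcal/mol. The path's own profile has a barrier in electronic energy above the minimum at the reactant end of the path at B3LYP-D3(BJ)/def2-SVP in the gas phase that comes to 24.7 kcal/mol. The blind forecast of 32.0 kcal/mol for the barrier in electronic energy above the minimum at the reactant end of the path at B3LYP-D3(BJ)/def2-SVP in the gas phase came out 7.3 kcal/mol too high.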